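In `c1c[c:4]([N:2]=[N+:6]=[N-:3])[n:9]cn1>>c1c[c:4]2[n:2][n:6][n:3][n:9]2cn1`, how high is the barrier, and where along the path does the saddle point sit?

Let us take this slowly, from the structures. On seeing them the forecaster thought that the lone pair of the ring nitrogen N9 would attack the terminal azide nitrogen N3. Now read what is drawn. The azide chain runs N2, N6, N3 and hangs on C4, and N9 is the ring neighbour of C4. The bond that forms is N9-N3. The product carries a five-membered ring fused to the six-membered ring. The step drawn here, read from left to right, is an azide-tetrazole ring closure.

Next comes the forecaster's route to a height for the barrier. The forecaster reasoned that six electrons would shift around the closing ring. It assumed that the lowest minimum would have the azide pointing away from N9, and that this would add a conformational penalty to the climb. The forecaster also reasoned that the second ring nitrogen would withdraw density from N9. It concluded that N9 would be a weaker nucleophile than the nitrogen of an azine with a single ring nitrogen, and that the barrier should be higher than for such an azine.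

The shape of the saddle point came next in that reasoning. The forecaster pictured N9 and N3 inside van der Waals contact there, with the azide already bent. It inferred a distance for the forming bond from the length of that bond in the product. It judged that the transition state would be central, neither early nor late.

Now we can turn to the calculation. Energies are given in electronic energy at B3LYP-D3(BJ)/def2-TZVP//B3LYP-D3(BJ)/def2-SVP in the gas phase, unless something else is named, and a barrier is counted from the reactant at its lowest located minimum. Following the atoms from reactant to product, the path runs in one stage. The saddle point on that path has a single imaginary frequency of 277i cm-1. For the climb to it, the calculation gives a barrier of 20.8 kcal/mol in electronic energy above the reactant at its lowest located minimum at B3LYP-D3(BJ)/def2-TZVP//B3LYP-D3(BJ)/def2-SVP in the gas phase. The blind forecast of 24.0 kcal/mol for the barrier in electronic energy above the reactant at its lowest located minimum at B3LYP-D3(BJ)/def2-TZVP//B3LYP-D3(BJ)/def2-SVP in the gas phase came out 3.2 kcal/mol too high. For the step as a whole there is a 4.3 kcal/mol reaction energy in electronic energy between the separate, relaxed molecules of the two sides at B3LYP-D3(BJ)/def2-TZVP//B3LYP-D3(BJ)/def2-SVP in the gas phase.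

Let us look at the forming bond itself. The path closes on an N9-N3 distance of 1.36 Å at the product end of the path. The optimised saddle structure has an N9-N3 distance of 1.96 Å at the transition state. The forecast of 2.05 Å for N9-N3 came out 0.09 Å too long, which counts as a hit.

That leaves the question of where the saddle point sits. For this we need bond orders and charges, and bond orders are Wiberg bond orders in the IAO basis and charges are IAO charges, at B3LYP-D3(BJ)/def2-SVP. The structure at the saddle point shows an N9-N3 bond order of 0.47 at the transition state, with a C4-N2 bond order of 1.23 and an N6-N3 bond order of 2.10. The ring nitrogen carries -0.34 e on N9 at the reactant end of the path and -0.20 e on N9 at the transition state. The azide terminus carries -0.11 e on N3 at the reactant end of the path and -0.05 e on N3 at the transition state. On the forming bond, N9-N3 stands at 39% of its change in bond order. The blind forecast that the transition state would be central does not hold: the saddle point is early.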